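`FC(F)(F)[C:4]#[N+:1][O-:9].O=C1C=CC(=O)[CH:2]=[C:6]1Br>>O=C1C=CC(=O)[C@H:2]2[O:9][N:1]=[C:4](C(F)(F)F)[C@@:6]12Br`

`FC(F)(F)[C:4]#[N+:1][O-:9].O=C1C=CC(=O)[CH:2]=[C:6]1Cl>>O=C1C=CC(=O)[C@@H:2]2[O:9][N:1]=[C:4](C(F)(F)F)[C@:6]12Cl`

The pair shown is made of two reactions of a single class: each time, from left to right as drawn, a 1,3-dipolar cycloaddition of a nitrile oxide to an alkene.

Both the bromo member and the chloro member start from the same nitrile oxide: a trifluoromethyl group on C4, C4 triple-bonded to N1, and O9 on N1, with a formal plus charge on N1 and a formal minus charge on O9. Its partner on the left is, in both, a six-membered ring with two carbonyl groups and two ring double bonds, and the one of these that changes is C6-C2. On the right-hand side each member has a single molecule, made from the two on the left. It has two bonds that the left-hand side lacks: C4-C6 and O9-C2. These close a new ring of five atoms, C2, O9, N1, C4 and C6, fused to the six-membered ring along C6-C2. No connection between two atoms is cut as drawn. What is gone is multiple bonding: C6-C2 drops to a single bond, and C4-N1 is drawn triple on the left and double on the right. The formal charges on N1 and O9 are gone too. The one group that is changed is the halogen: bromine in the bromo member, chlorine in the chloro member. It sits on C6 on both sides, an atom whose bonds change. On the right C6 holds the halogen, the new bond to C4, the single bond to C2 and a bond to a carbonyl carbon. C2, next to it, carries a hydrogen on both sides.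

Right-hand side less left-hand side, taken between the separate, relaxed molecules of the two sides: that is either member's reaction energy; lower means more negative or less positive, and a lower member is named only where the two differ by more than 1.0 kcal/mol; the four reaction energies are electronic energies, computed for the gas phase; at neither level is a structure relaxed again: reactants and products stand as optimised at B3LYP-D3(BJ)/def2-SVP.

At B3LYP-D3(BJ)/def2-SVP the reaction energy of the bromo member is -34.8 kcal/mol and that of the chloro member -33.8 kcal/mol; with a difference of 1.0 kcal/mol no lower member is named.

The bromo member has a reaction energy of -29.0 kcal/mol at B3LYP-D3(BJ)/def2-TZVP, the chloro member one of -27.7 kcal/mol; the bromo member's reaction energy is the lower of the two, by 1.3 kcal/mol.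

The chloro member's reaction energy less the bromo member's equals the energy of an exchange on paper, in which the chloro member's reaction runs forwards and the bromo member's backwards.

From B3LYP-D3(BJ)/def2-SVP to B3LYP-D3(BJ)/def2-TZVP, +5.8 kcal/mol is the shift of the bromo member's reaction energy and +6.1 kcal/mol that of the chloro member's: the difference goes from +1.0 kcal/mol to +1.3 kcal/mol, a change of 0.3 kcal/mol.

For 935 counted pairs from 1,017 reactions of the class, one reaction energy shifts by 4.4 kcal/mol and a pair's difference by 0.5 kcal/mol (median sizes); in eight pairs out of ten the difference changes by 0.9 kcal/mol at most; ranking is possible at B3LYP-D3(BJ)/def2-SVP for 676 pairs: at B3LYP-D3(BJ)/def2-TZVP the ranking comes out the same in 591, opposite in none, too close to call in 85; this pair was itself counted for the class.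

If a further pair from the class is to be judged, estimate the difference at B3LYP-D3(BJ)/def2-TZVP by the one at B3LYP-D3(BJ)/def2-SVP; eight times out of ten the two lie within 0.9 kcal/mol; the ranking is kept in 591 of 676 ranked pairs; one reaction energy alone shifts by 4.4 kcal/mol in the median, at least double the 0.5 kcal/mol of a difference; the counts compare one setting with the other and give no verdict on either level.

For this pair the rule is off by 0.3 kcal/mol, a miss within the 0.9 kcal/mol that covers eight pairs in ten; at B3LYP-D3(BJ)/def2-SVP no lower member can be named, while at B3LYP-D3(BJ)/def2-TZVP the bromo member lies lower.

How often such an estimate holds was counted on some computed cases of the class; for further cases it may hold less often.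

The reaction energies are better taken from ωB97M-V/def2-TZVP, which on the same geometries gives -41.9 kcal/mol for the bromo member and -41.0 kcal/mol for the chloro member.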